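The groups at the reacting atoms can be read directly from the reaction as drawn, `Fc1ccccc1[C:3]#[N+:6][S-:7].CO[C:8]#[C:5]C>>CO[c:8]1[c:3](-c2ccccc2F)[n:6][s:7][c:5]1C`. As drawn, from left to right, this step is a 1,3-dipolar cycloaddition of a nitrile sulfide to an alkyne.

One reactant is built on a chain of three atoms, C3, N6 and S7. C3 is joined to N6 by a triple bond, N6 bears a positive formal charge, and the terminal S7 bears a negative one. Beyond the chain, C3 carries a phenyl ring, and a fluorine sits on the ring carbon next to the point of attachment. The other reactant is an alkyne, with its triple bond between C8 and C5. C8 carries a methoxy group, joined through its oxygen, and C5 carries a methyl group; neither alkyne carbon bears a hydrogen.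

The product is one neutral molecule, an isothiazole: a five-membered ring of one sulfur, one nitrogen and three carbons. Two bonds are new on the product side, and both link atoms that belonged to separate reactants. C3-C8 forms between the carbon bearing the fluorophenyl group and the carbon bearing the methoxy group. S7-C5 forms between the sulfur and the carbon bearing the methyl group. Read round the ring, the atoms stand in the order S7, N6, C3, C8, C5. No pair of atoms bonded on the reactant side is parted: C3-N6 and C8-C5, each drawn as a triple bond in its reactant, are ring bonds in the product.

All energies are electronic energies in the gas phase; by reaction energy is meant the difference between the separate, relaxed molecules of the two sides; the geometries come from B3LYP-D3(BJ)/def2-SVP and stay the same at both levels. At B3LYP-D3(BJ)/def2-SVP this step's reaction energy is -81.9 kcal/mol; at B3LYP-D3(BJ)/def2-TZVP it is -79.3 kcal/mol; that is a shift of +2.6 kcal/mol. Within the class, over 396 counted steps, the shift has a median of +3.0 kcal/mol, eight of ten from +1.8 kcal/mol to +4.3 kcal/mol; this step is among those counted and lies inside that span. With a further step of this class in hand, the reaction energy at B3LYP-D3(BJ)/def2-TZVP is estimated as the one at B3LYP-D3(BJ)/def2-SVP plus 3.0 kcal/mol; the margin is 1.3 kcal/mol, that span's farthest reach from its median; such a margin covers the move from one level to the other and says nothing of the error left at the second. Applied to this step, the rule turns -81.9 kcal/mol into -78.9 kcal/mol (plus 3.0 kcal/mol); at B3LYP-D3(BJ)/def2-TZVP the calculation gives -79.3 kcal/mol, 0.4 kcal/mol away, inside the margin. With the geometries unchanged, a better level, ωB97M-V/def2-TZVP, gives this step a reaction energy of -90.2 kcal/mol.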